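`CC(C)(C)/[C:4](=[CH:6]/[O:8][C:9](C)=O)[C:3](C)=[O:1]`

The acetyl group sits on O8, and O8 is bonded to C6, a carbon that bears one hydrogen. C6 is doubly bonded to C4, which carries the tert-butyl group. Next to C4 stands C3, with a methyl group and the ketone oxygen O1. The step is drawn as `CC(C)(C)/[C:4](=[CH:6]/[O:8][C:9](C)=O)[C:3](C)=[O:1]>>CC(C)(C)/[C:4]([CH:6]=[O:8])=[C:3](\C)[O:1][C:9](C)=O`. The step drawn here, read from left to right, is a 1,5-shift of an acyl group between the two oxygens of an enol ester of a 1,3-dicarbonyl compound. In the drawing, O1-C9 forms and O8-C9 breaks. C3-C4 rises to a double bond and C6-O8 rises to a double bond, while O1-C3 drops to a single bond and C4-C6 drops to a single bond. The product thus carries an aldehyde group at C6 and the acetyl group on O1.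

How high should the climb be? The forecaster reasoned that O1 would be a weak nucleophile. It expected the acetyl carbonyl to be only moderately electrophilic. It also expected the conjugated chain to twist during the transfer and to give up some delocalisation. The tert-butyl group on C4 should add somewhat to the cost. For the overall energy, the forecaster argued that turning a ketone into an aldehyde should cost stability. The more substituted double bond of the product should recover part of that cost. The forecaster expected the product to end above the reactant.

Now the height of the saddle point. What follows is electronic energy at ωB97M-V/def2-TZVP on geometries from B3LYP-D3(BJ)/def2-SVP in the gas phase wherever nothing else is named, with each barrier counted from the reactant at its lowest located minimum. The calculation finds a 21.9 kcal/mol barrier in electronic energy above the reactant at its lowest located minimum at ωB97M-V/def2-TZVP//B3LYP-D3(BJ)/def2-SVP in the gas phase. The blind forecast of 30.0 kcal/mol for the barrier in electronic energy above the reactant at its lowest located minimum at ωB97M-V/def2-TZVP//B3LYP-D3(BJ)/def2-SVP in the gas phase came out 8.1 kcal/mol too high.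

Where the count begins is a matter of definition. The same saddle point has a second count, a 21.8 kcal/mol barrier in electronic energy above the minimum at the reactant end of the path at ωB97M-V/def2-TZVP//B3LYP-D3(BJ)/def2-SVP in the gas phase.

The level of theory varies next, on unchanged geometries. On the geometries optimised at B3LYP-D3(BJ)/def2-SVP, the saddle point's and those of the minima on both sides, the barrier in electronic energy above the reactant at its lowest located minimum in the gas phase comes to 20.0 kcal/mol at B3LYP-D3(BJ)/def2-SVP, 23.6 kcal/mol at M06-2X/6-311+G(d,p), 23.3 kcal/mol at M06-2X/6-31G(d), 19.7 kcal/mol at PBE0-D3(BJ)/def2-TZVP and 21.9 kcal/mol at ωB97M-V/def2-TZVP. Taken as a shift, going from B3LYP-D3(BJ)/def2-SVP to M06-2X/6-311+G(d,p)//B3LYP-D3(BJ)/def2-SVP, in electronic energy in the gas phase, raises the barrier, counted from the reactant at its lowest located minimum, by 3.6 kcal/mol. In the same way, going from B3LYP-D3(BJ)/def2-SVP to M06-2X/6-31G(d)//B3LYP-D3(BJ)/def2-SVP, in electronic energy in the gas phase, raises the barrier, counted from the reactant at its lowest located minimum, by 3.3 kcal/mol. Finally, going from B3LYP-D3(BJ)/def2-SVP to PBE0-D3(BJ)/def2-TZVP//B3LYP-D3(BJ)/def2-SVP, in electronic energy in the gas phase, moves the barrier, counted from the reactant at its lowest located minimum, by 0.3 kcal/mol, which counts as about the same.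

The last question is where the step leads. The path closes with a reaction energy in electronic energy between the minima at the two ends of the path at ωB97M-V/def2-TZVP//B3LYP-D3(BJ)/def2-SVP in the gas phase that comes to 8.2 kcal/mol. The geometry's own level has a reaction energy in electronic energy between the minima at the two ends of the path at B3LYP-D3(BJ)/def2-SVP in the gas phase that comes to 8.1 kcal/mol. The step also has a reaction energy in electronic energy between the separate, relaxed molecules of the two sides at ωB97M-V/def2-TZVP//B3LYP-D3(BJ)/def2-SVP in the gas phase that comes to 8.3 kcal/mol. The blind forecast of 2.0 kcal/mol for the reaction energy in electronic energy between the separate, relaxed molecules of the two sides at ωB97M-V/def2-TZVP//B3LYP-D3(BJ)/def2-SVP in the gas phase came out 6.3 kcal/mol too low.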